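The structure is `C[C:4](=O)[NH:2][C@H:8]1[CH2:1][CH2:10][C@H:5]([O:3]CC#Cc2c(-c3ccccc3)oc3ccccc23)[O:6][C@H:7]1[CH3:9]`. A neural network potential named OrbMol v2 supplied energies and structures. Begin at the far end of the drawing, at the phenyl group. It sits on the furan carbon beside the furan oxygen of a benzofuran. The neighbouring furan carbon carries an alkyne, and the alkyne leads to a methylene group bonded to O3. O3 is bonded to C5, and C5 is also bonded to the ring oxygen O6, which gives an acetal carbon. From C5 the ring runs through the methylene carbons C10 and C1 to C8. C8 bears the amide nitrogen N2, and N2 is bonded to the carbonyl carbon C4 of an acetyl group. The ring continues to C7, which bears the methyl carbon C9, and closes through O6. The moving part is this whole ring, C8-C7-O6-C5-C10-C1, with three substituents on it: N2, C9 and O3. The motion is a tetrahydropyran ring moving out of its chair. The drawing gives the configuration at C5, C7 and C8, and it leaves several questions open. How do N2, C9 and O3 stand on the ring at the start? Which forms does the ring take at the two ends of the path? How deeply is the ring puckered at each point? Does the amide arm stay still while the ring moves? What energy separates the points, and is this chair the lower of the two? In the chair, N2 on C8 is axial, C9 on C7 is equatorial and O3 on C5 is axial. The two minima are a chair and a twist-boat. The ring's puckering amplitude reads 0.61 Å at the saddle point, against 0.56 Å in the chair and 0.77 Å in the twist-boat. N2-C8 turns as well on the way. Counting starts at the first minimum, with gas-phase electronic energy. The path runs through a saddle point 9.1 kcal/mol above the start. One starting conformer underlies the barrier. Counted from the start, the final form is 4.3 kcal/mol higher. The twist-boat faces a return barrier of 4.8 kcal/mol. The potential approximates ωB97M-V/def2-TZVPD. Whether this chair is the lower of the two was not computed. Other ways out of this chair, and the other chair, were not computed.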